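`C[C:3](C)([CH3:4])[C@@:2](C)(N)[CH:7]=O`

Start from C2 in the reactant: four different groups stand on this one carbon, a methyl group, an amino group, a formyl group through C7, and a tert-butyl group through C3. With labels, the step is `C[C:3](C)([CH3:4])[C@@:2](C)(N)[CH:7]=O>>C[C:3](C)=[C:2](C)N.O=[CH:7][CH3:4]`. A class means here the same pattern of bonds that form, break or change their order, between the same elements; its members are steps of two public data sets, computed anew.

C3 is the central carbon of the tert-butyl group. It carries three methyl groups, and C4 is one of them. That makes C2 and C3 two quaternary carbons joined to each other, and C2 is drawn with a defined configuration. C7 bears one hydrogen and a double bond to oxygen. The molecule has no ring and no formal charge on any atom. In the reactant C4 and C7 are linked through C3 and C2, three bonds apart.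

Now the changes, all of them between carbons. C3-C4 breaks, C2-C7 breaks, C4-C7 forms, and C2-C3 rises to a double bond. No hydrogen changes its carbon, and the oxygen keeps its double bond to C7. The amino group stays on C2, and so does the methyl group there. C2, C3, C4 and C7 are the reacting atoms, and at the saddle point they form a ring of four atoms.

Two molecules result. One is acetaldehyde, where C7 now bears the methyl carbon C4 beside its hydrogen and oxygen. The other is an enamine, new in its carbon-carbon double bond: C2 bears the amino group and a methyl group, and C3 bears its two remaining methyl groups. With that double bond at C2, the drawn configuration there is gone.

Gas phase, electronic energies, barriers from the minimum at the reactant end of the path; the geometries come from B3LYP-D3(BJ)/def2-SVP. Between M06-2X/def2-TZVP and ωB97M-V/def2-TZVP this step's barrier moves by 0.0 kcal/mol: from 80.2 kcal/mol to 80.2 kcal/mol. Over 413 steps of the class, computed alike, that change has a median of +0.6 kcal/mol; its middle eight tenths run from -0.9 kcal/mol to +1.7 kcal/mol: this step lies inside that span. Add the class's median to a barrier at M06-2X/def2-TZVP: in eight of ten or more of these steps the sum lay within 1.5 kcal/mol of the barrier at ωB97M-V/def2-TZVP; on a next step of the class allow for as much. On this step itself 80.2 kcal/mol with the median added gives 80.8 kcal/mol, 0.6 kcal/mol from the 80.2 kcal/mol at ωB97M-V/def2-TZVP: within that allowance; with nothing added the two barriers lie 0.0 kcal/mol apart; this step is itself among the 413 steps counted.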